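Notes on one step, with the groups at the reacting atoms as drawn in `C[C-:5]=[N+:4]=[C:8](C)C.N[CH:3]=O>>C/[CH:5]=[N:4]/[C:8](C)(C)[C:3](N)=O`: C5 carries a methyl group, C8 carries two methyl groups, and C3 carries an amino group, a carbonyl oxygen and H3. This step is classed by the bonds that change in it: a carbon-carbon bond forms, a carbon-hydrogen bond forms, a carbon-hydrogen bond breaks and a carbon-nitrogen double bond becomes a single bond; the other members are steps that start from two molecules, taken from a public data set and computed anew, that share this pattern. The class takes in which changing bonds share an atom and leaves out all else in a structure; in size the members go up to 9 non-hydrogen atoms.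

One molecule is `C[C-:5]=[N+:4]=[C:8](C)C`. At its centre C5, N4 and C8 form a chain joined by two double bonds as drawn. C5 bears the formal negative charge, N4 bears the formal positive charge, and C8 has no formal charge. C5 has no hydrogen on it. The other molecule, `N[CH:3]=O`, is formamide, and H3 is the one hydrogen on C3. H3 passes from C3 to C5 in this step: the C3-H3 bond breaks and the C5-H3 bond forms. C3 also becomes bonded to C8, and the C8-C3 bond is new. C8-N4 drops to a single bond. The product is `C/[CH:5]=[N:4]/[C:8](C)(C)[C:3](N)=O`, a neutral molecule with no formal charges. Its new bonds are C5-H3 and C8-C3. C5 now bears the former H3 beside its methyl group, C8 is a saturated carbon carrying N4, C3 and its two methyl groups, and C3 bears C8 where H3 stood.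

One level throughout, B3LYP-D3(BJ)/def2-SVP, geometries and harmonic frequencies included; 298.15 K, ideal gases at 1 atm each; in this class two molecules meet at the saddle point; each barrier is taken from the separated molecules. The Gibbs free energy of activation is the electronic barrier plus the changes in zero-point energy and thermal enthalpy, plus the entropy term, which is minus the temperature times the change in entropy. In electronic energy the barrier is 15.8 kcal/mol, in free energy 27.5 kcal/mol: this step's correction comes to +11.7 kcal/mol. +13.3 kcal/mol is the entropy term by itself: where two molecules moved and turned freely, one unit does so at the saddle point, and the rest has become vibration. +9.7 kcal/mol is the median correction over 47 of the class's steps, and +8.0 kcal/mol to +11.7 kcal/mol holds four in five of them; the step told here lies at the upper end of that range. The rule to carry over: electronic barrier plus 9.7 kcal/mol gives the barrier in free energy, within 2.0 kcal/mol for at least four in five counted steps. Checked on this step itself: 25.5 kcal/mol from the rule, 27.5 kcal/mol from the calculation, a distance of 2.0 kcal/mol, inside the margin.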